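I read the drawing: `COC(=O)[CH:2]=[N+:6]=[N-:5].c1coc(C[C:1]#[CH:8])n1>>COC(=O)[C@H:2]1[N:6]=[N:5][CH:8]=[C:1]1Cc1ncco1`. The ester group and one hydrogen sit on C2. C2 is bonded to N6, and N6 to N5, which ends the chain. On the other partner, C1 carries the methylene group that leads to the oxazole ring. C8 is the alkyne end and carries a hydrogen. I count the changes. Two bonds form: C2-C1 and N5-C8. C2-N6 drops to a single bond. C1-C8 drops to a double bond. A five-membered ring closes in the product, with C2 now carrying its ester group and hydrogen on a ring carbon.

The step drawn here, read from left to right, is a 1,3-dipolar cycloaddition of a diazo compound to an alkyne.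

I fix the ground next. The saddle point and the minima on both sides were optimised at B3LYP-D3(BJ)/def2-SVP. Every other level is a single point on those structures. Two questions are open. How high is the barrier at the geometry's own level? How far does the number differ from level to level?

Unless the sentence names something else, read every energy as electronic energy at B3LYP-D3(BJ)/def2-SVP in the gas phase and every barrier as measured from the separated molecules. I start at home, with a barrier of 13.4 kcal/mol in electronic energy above the separated molecules at B3LYP-D3(BJ)/def2-SVP in the gas phase. Beside it I write a reaction energy of -50.1 kcal/mol in electronic energy between the separate, relaxed molecules of the two sides at B3LYP-D3(BJ)/def2-SVP in the gas phase.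

What does the dispersion term do here? At B3LYP-D3(BJ)/def2-SVP, in electronic energy, the D3(BJ) dispersion term lowers the barrier, counted from the separated molecules, by 8.6 kcal/mol. Next comes a barrier of 22.0 kcal/mol in electronic energy above the separated molecules at B3LYP/def2-SVP//B3LYP-D3(BJ)/def2-SVP in the gas phase. Its companion is a reaction energy of -42.5 kcal/mol in electronic energy between the separate, relaxed molecules of the two sides at B3LYP/def2-SVP//B3LYP-D3(BJ)/def2-SVP in the gas phase.

Now I restore the dispersion term and change the basis set. I note a barrier of 12.3 kcal/mol in electronic energy above the separated molecules at B3LYP-D3(BJ)/6-31G(d)//B3LYP-D3(BJ)/def2-SVP in the gas phase. The two sides stand at a reaction energy of -53.7 kcal/mol in electronic energy between the separate, relaxed molecules of the two sides at B3LYP-D3(BJ)/6-31G(d)//B3LYP-D3(BJ)/def2-SVP in the gas phase. Set against B3LYP-D3(BJ)/def2-SVP, B3LYP-D3(BJ)/6-31G(d)//B3LYP-D3(BJ)/def2-SVP lowers the barrier, counted from the separated molecules, by 1.1 kcal/mol; both barriers are in electronic energy in the gas phase.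

Then I remove the term on that basis set too. This step brings a barrier of 20.8 kcal/mol in electronic energy above the separated molecules at B3LYP/6-31G(d)//B3LYP-D3(BJ)/def2-SVP in the gas phase. I pair it with a reaction energy of -46.1 kcal/mol in electronic energy between the separate, relaxed molecules of the two sides at B3LYP/6-31G(d)//B3LYP-D3(BJ)/def2-SVP in the gas phase. Set against B3LYP-D3(BJ)/def2-SVP, B3LYP/6-31G(d)//B3LYP-D3(BJ)/def2-SVP raises the barrier, counted from the separated molecules, by 7.4 kcal/mol; both barriers are in electronic energy in the gas phase.

Two further levels remain, and I take them in turn. The calculation has a barrier of 17.2 kcal/mol in electronic energy above the separated molecules at PBE0-D3(BJ)/def2-TZVP//B3LYP-D3(BJ)/def2-SVP in the gas phase. I write down a reaction energy of -53.5 kcal/mol in electronic energy between the separate, relaxed molecules of the two sides at PBE0-D3(BJ)/def2-TZVP//B3LYP-D3(BJ)/def2-SVP in the gas phase. Set against B3LYP-D3(BJ)/def2-SVP, PBE0-D3(BJ)/def2-TZVP//B3LYP-D3(BJ)/def2-SVP raises the barrier, counted from the separated molecules, by 3.8 kcal/mol; both barriers are in electronic energy in the gas phase.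

The last level is still open. Its entry is a barrier of 17.2 kcal/mol in electronic energy above the separated molecules at ωB97X-D/def2-SVP//B3LYP-D3(BJ)/def2-SVP in the gas phase. Alongside stands a reaction energy of -55.6 kcal/mol in electronic energy between the separate, relaxed molecules of the two sides at ωB97X-D/def2-SVP//B3LYP-D3(BJ)/def2-SVP in the gas phase. Set against B3LYP-D3(BJ)/def2-SVP, ωB97X-D/def2-SVP//B3LYP-D3(BJ)/def2-SVP raises the barrier, counted from the separated molecules, by 3.8 kcal/mol; both barriers are in electronic energy in the gas phase.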